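Question: for the rearrangement `c1ccc(/[CH:4]=[CH:7]\[O:2][CH2:8][CH:1]=[CH2:5])cc1>>c1ccc([C@@H:4]([CH2:5][CH:1]=[CH2:8])[CH:7]=[O:2])cc1`, how high is the barrier, how long are the two changing bonds at the saddle point, and where on the way does the transition state lie?

The forecaster could see the two drawn structures, the list of bonds that change, and the information that the reacting atoms close to a chair ring of six atoms. It could see no energy, no length and no bond order from the calculation. The drawings say this much. In `c1ccc(/[CH:4]=[CH:7]\[O:2][CH2:8][CH:1]=[CH2:5])cc1` the oxygen O2 links the methylene carbon C8 of an allyl group to C7 of a double bond whose other end, C4, bears the phenyl ring. In `c1ccc([C@@H:4]([CH2:5][CH:1]=[CH2:8])[CH:7]=[O:2])cc1` C4-C5 is a new bond and O2-C8 is lost. C7-O2 rises to a double bond, giving the aldehyde, and C8-C1 rises to a double bond as well. C4-C7 drops to a single bond, and C1-C5 drops to a single bond.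

The forecaster reasoned that the phenyl ring on C4 would spread out the odd-electron and negative character developing on that carbon. It expected this to place the barrier below that of the bare parent ether. It thought that the cis arrangement of oxygen and phenyl would add some push toward the saddle point. The allyl part was expected to change nothing beyond the parent case. For the geometry, the forecaster pictured a long contact between C4 and C5, and it expected the oxygen-carbon bond to be stretched to a smaller degree. On the position, the forecaster argued that the strong carbonyl bond of the product should pull the saddle point toward the reactant side, but it judged that the joint reorganisation of all the bonds would keep things balanced, so its guess was a central transition state.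

Now the geometry of the optimised saddle point, which has a single imaginary frequency of 363i cm-1. The forming bond comes with a C4-C5 distance of 2.47 Å at the transition state, on its way to a C4-C5 distance of 1.56 Å at the product end of the path. The blind forecast of 2.25 Å for C4-C5 at the transition state was 0.22 Å too short. The breaking bond starts from an O2-C8 distance of 1.43 Å at the reactant end of the path and reaches an O2-C8 distance of 2.00 Å at the transition state. On this second length, the forecast of 1.92 Å for O2-C8 was 0.08 Å too short, which counts as a hit.

For the energies a convention is needed: the level is PBE0-D3(BJ)/def2-TZVP//B3LYP-D3(BJ)/def2-SVP in the gas phase and the energies are given in free energy (low modes after Grimme, 1 atm), unless something else is named; a barrier is counted from the reactant at its lowest located minimum. With other functionals and basis sets on the same structures, keeping the structures of the saddle point and of the minima on both sides as B3LYP-D3(BJ)/def2-SVP gave them, the barrier in free energy (low modes after Grimme, 1 atm) above the reactant at its lowest located minimum in the gas phase is 24.9 kcal/mol at B3LYP-D3(BJ)/def2-SVP, 24.0 kcal/mol at B3LYP-D3(BJ)/def2-TZVP, 32.1 kcal/mol at ωB97X-D/def2-SVP, 31.3 kcal/mol at ωB97X-D/def2-TZVP and 27.5 kcal/mol at PBE0-D3(BJ)/def2-TZVP. As to the height, the blind forecast of 28.0 kcal/mol for the barrier in free energy (low modes after Grimme, 1 atm) above the reactant at its lowest located minimum at PBE0-D3(BJ)/def2-TZVP//B3LYP-D3(BJ)/def2-SVP in the gas phase was 0.5 kcal/mol too high, which counts as a hit. The step ends with a reaction energy of -15.3 kcal/mol in free energy (low modes after Grimme, 1 atm) between the separate, relaxed molecules of the two sides at PBE0-D3(BJ)/def2-TZVP//B3LYP-D3(BJ)/def2-SVP in the gas phase.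

What remains is how far the bonds have come; charges are IAO charges and bond orders are Wiberg bond orders in the IAO basis, at B3LYP-D3(BJ)/def2-SVP. In these terms C4-C5 stands at 26% of its change in bond order at the transition state, and O2-C8 stands at 60% of its change in bond order. Over both, the two forming and breaking bonds have made 43% of their change in bond order on average. The blind forecast that the transition state would be central holds: the transition state is central.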